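The drawn reaction is `[C@H]1([C@H](O)[C@H]([C@H](N(C(=NC#N)N1C[CH:8]=[CH2:6])CC=C)Cc1ccccc1)O)Cc1ccccc1.C1CCCC([C:2]#[N+:4][O-:9])C1>>[O:9]1[C@H:8](CN2[C@H](Cc3ccccc3)[C@H](O)[C@H]([C@@H](Cc3ccccc3)N(CC=C)/C2=N\C#N)O)[CH2:6][C:2](C2CCCCC2)=[N:4]1`. The reaction is a cycloaddition of a nitrile oxide to a terminal alkene. The substrate is built on a seven-membered ring that holds two nitrogens. The ring carbon between these nitrogens bears an exocyclic imine nitrogen with a cyano group, and each ring nitrogen bears an allyl group. The four remaining ring carbons carry two benzyl groups and two hydroxyl groups. In the labelled allyl group, C8 is the internal alkene carbon and C6 the terminal one. In the cyclohexyl nitrile oxide, C2 bears the cyclohexyl ring and a triple bond to N4, and N4 is bonded to O9. N4 carries the formal positive charge and O9 the negative one. In the product, C6-C2 and C8-O9 are new bonds, C6-C8 drops to a single bond, and C2-N4 drops to a double bond. The product carries a new five-membered ring, and the second allyl group remains as drawn.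

The forecaster was shown the structures, the bonds that change, the method and what was asked, and no number. The forecaster judged the alkene to be unactivated. The forecaster assumed that the simple alkyl group left the cyclohexyl nitrile oxide unactivated as well. It expected a fairly low intrinsic barrier from the high-energy dipole. The forecaster argued that the large substrate would wrap dispersive and weak contacts around the incoming partner. Those contacts should lower the barrier further. The forecaster pictured an early, asynchronous transition state with both forming bonds long. It expected C6-C2 to be the shorter of the two forming bonds. O9 should sit farther from the substituted carbon C8.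

Both geometries and energies rest on the neural network potential OrbMol v2. The potential approximates ωB97M-V/def2-TZVPD. A small network trained on like steps at the potential's target DFT level corrected both geometries and energies. Energies are gas-phase electronic energy, counted from the isolated molecules. Overall, the step has a reaction energy of -47.1 kcal/mol between the separate, relaxed molecules of the two sides. For the forward step the calculation gives a 13.3 kcal/mol barrier. The blind forecast of 10.0 kcal/mol for the barrier came out 3.3 kcal/mol too low. The barrier rests on a single initial conformer.

Bonding at the saddle point comes next. GFN2-xTB provided both the charges and the Wiberg bond orders. The two new bonds show a C6-C2 bond order of 0.27 at the transition state and a C8-O9 bond order of 0.20. Within the partners, the same structure has a C6-C8 bond order of 1.68, a C2-N4 bond order of 2.11 and an N4-O9 bond order of 1.37.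

The distances remain. For the carbon-carbon contact, the computed structures carry a C6-C2 distance of 1.51 Å at the path's end and a C6-C2 distance of 2.18 Å at the saddle. The guess of 2.25 Å for C6-C2 lay 0.07 Å too long. On the carbon-oxygen side stand a C8-O9 distance of 1.45 Å at the path's product end and a C8-O9 distance of 2.25 Å in the transition structure. The guess of 2.40 Å for C8-O9 turned out 0.15 Å too long.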